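`C[Si](C)(C)[CH:9]=[N+:3]=[N-:5].N#C[C:6]#[C:7]C#N`

Notes to self on what "the barrier" means for this cycloaddition. Bonds to write down: C9-C6 forms and N5-C7 forms. Those are the two new bonds, and none is marked as breaking. The partners are `C[Si](C)(C)[CH:9]=[N+:3]=[N-:5]` and `N#C[C:6]#[C:7]C#N`, and the whole step is `C[Si](C)(C)[CH:9]=[N+:3]=[N-:5].N#C[C:6]#[C:7]C#N>>C[Si](C)(C)[C@H:9]1[N:3]=[N:5][C:7](C#N)=[C:6]1C#N`. In the diazo partner C9 carries the trimethylsilyl group and one hydrogen, N3 is drawn with the positive formal charge and N5 with the negative one. In the alkyne partner C6 and C7 each carry a cyano group. C9, N3 and N5 come from one molecule, C6 and C7 from the other, so the reacting atoms close a ring of five atoms at the transition state. As drawn, C6-C7 drops to a double bond and C9-N3 drops to a single bond.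

Questions before any number goes down. How high is the saddle point? Counted from where? And what does the same geometry give at other levels?

Convention, once and for all: what follows is electronic energy at ωB97M-V/def2-TZVP on geometries from B3LYP-D3(BJ)/def2-SVP in the gas phase wherever nothing else is named, with each barrier counted from the separated molecules.

On that footing the calculation gives a barrier of 6.6 kcal/mol in electronic energy above the separated molecules at ωB97M-V/def2-TZVP//B3LYP-D3(BJ)/def2-SVP in the gas phase.

Now the starting point of the count. What else can serve as zero for the very same saddle point? The other choice leads to a barrier of 11.3 kcal/mol in electronic energy above the complex of the two partners at ωB97M-V/def2-TZVP//B3LYP-D3(BJ)/def2-SVP in the gas phase. Both numbers describe one transition state; whenever I quote one, the zero goes with it.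

How far apart are the two zeros at the level of the geometry itself? Here counted from the complex of the two partners the barrier in electronic energy at B3LYP-D3(BJ)/def2-SVP in the gas phase is 7.6 kcal/mol higher than counted from the separated molecules. One caution: in a basis of this size each partner borrows the other's basis functions once the two are close, which lowers the complex and the transition state by a few kcal/mol against the separated molecules (basis-set superposition).

Next, the level of theory. Geometries are left alone and only the energy evaluation is swapped: with the saddle point and the minima on both sides kept as optimised at B3LYP-D3(BJ)/def2-SVP, the barrier in electronic energy above the separated molecules in the gas phase comes to 3.4 kcal/mol at B3LYP-D3(BJ)/def2-SVP, 11.1 kcal/mol at B3LYP/6-31G(d), 1.9 kcal/mol at B3LYP-D3(BJ)/6-31G(d), 5.4 kcal/mol at B3LYP-D3(BJ)/def2-TZVP and 6.6 kcal/mol at ωB97M-V/def2-TZVP.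

The shifts against the geometry's own level, one at a time. To begin with, in electronic energy in the gas phase, the change from B3LYP-D3(BJ)/def2-SVP to B3LYP/6-31G(d)//B3LYP-D3(BJ)/def2-SVP raises the barrier, counted from the separated molecules, by 7.6 kcal/mol. Next in my list, in electronic energy in the gas phase, the change from B3LYP-D3(BJ)/def2-SVP to B3LYP-D3(BJ)/6-31G(d)//B3LYP-D3(BJ)/def2-SVP lowers the barrier, counted from the separated molecules, by 1.5 kcal/mol. Finally, in electronic energy in the gas phase, the change from B3LYP-D3(BJ)/def2-SVP to B3LYP-D3(BJ)/def2-TZVP//B3LYP-D3(BJ)/def2-SVP raises the barrier, counted from the separated molecules, by 2.0 kcal/mol.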